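`CCC/[C:7](C)=[S+:5]/[O-:4].FC(F)(F)[C:1]#[CH:2]>>CCC[C@@:7]1(C)[S:5][O:4][CH:2]=[C:1]1C(F)(F)F`

`CCC/[C:7](C)=[S+:5]/[O-:4].FC(F)[C:1]#[CH:2]>>CCC[C@:7]1(C)[S:5][O:4][CH:2]=[C:1]1C(F)F`

Read from left to right, both reactions drawn here are of one class: each is a 1,3-dipolar cycloaddition of a sulfine (a thiocarbonyl oxide) to an alkyne.

The trifluoromethyl member and the difluoromethyl member start from one and the same sulfine. Its sulfur, S5, carries a formal plus charge and is double-bonded to C7; its oxygen, O4, carries a formal minus charge. C7 holds a methyl group and a propyl group. The partner in each member is a terminal alkyne: C2 bears a hydrogen, and C1 bears the fluorinated group. The bond changes are the same in both reactions. C7-C1 forms and O4-C2 forms, which joins the two ends of the sulfine to the two alkyne carbons. C7-S5 drops to a single bond, and the triple bond C1-C2 becomes a double bond. No bond breaks in the drawing. The one group that is changed stands on C1, an atom that takes a new bond: the trifluoromethyl member has three fluorines on that group's carbon, and the difluoromethyl member has two fluorines and a hydrogen there. Each product is a neutral five-membered ring running C7, S5, O4, C2, C1, with the methyl and propyl groups on C7 and the changed group on C1.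

Every barrier below is an electronic energy at B3LYP-D3(BJ)/def2-SVP; either member's barrier starts from the separated molecules; both media are asked on one set of geometries, optimised in the gas phase; gaps of 1.0 kcal/mol or less are left uncalled.

The trifluoromethyl member's barrier stands at 9.0 kcal/mol and the difluoromethyl member's at 10.6 kcal/mol in the gas phase; between the two lies a gap of 1.6 kcal/mol, the trifluoromethyl member being the lower.

In a conductor-like polarizable continuum model of acetonitrile, the trifluoromethyl member has a barrier of 12.8 kcal/mol and the difluoromethyl member one of 14.7 kcal/mol; the gap is 1.9 kcal/mol, and the lower barrier is the trifluoromethyl member's.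

Going from the gas phase to the conductor-like model of acetonitrile, the barrier of the trifluoromethyl member moves by +3.8 kcal/mol, that of the difluoromethyl member by +4.1 kcal/mol; with its sign, as the difluoromethyl member's barrier less the trifluoromethyl member's, the gap reads +1.6 kcal/mol and then +1.9 kcal/mol: a move of 0.3 kcal/mol.

Taking the counted pairs of the class together, 562 pairs of 457 reactions, barriers move by 3.0 kcal/mol in the median, gaps by 0.4 kcal/mol, each taken without its sign; in eight of ten pairs the gap moves by 1.0 kcal/mol at most; 276 of the pairs have a gap that is called in the gas phase: in the conductor-like model of acetonitrile the order is kept in 221 of these, turned round in 1 and too close to call in 54; the count holds this pair too.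

Where a further pair of the class comes in, take the gap in the gas phase as the estimate of the gap in the conductor-like model of acetonitrile, usually to within 1.0 kcal/mol; a barrier by itself moves by 3.0 kcal/mol in the median, at least twice as far as a gap (0.4 kcal/mol); how true the continuum model is lies outside these numbers.

This pair's gap moves by 0.3 kcal/mol, within the 1.0 kcal/mol that eight of ten keep; the order of the two holds, with the trifluoromethyl member the lower in the gas phase as in the conductor-like model of acetonitrile.

How often such an estimate holds was counted on some computed cases of the class; for further cases it may hold less often.

A basis as small as def2-SVP describes oxidised sulfur poorly. Outside that comparison, on the same geometries, the more reliable ωB97M-V/def2-TZVP gives gas-phase barriers of 19.5 kcal/mol for the trifluoromethyl member and 21.5 kcal/mol for the difluoromethyl member.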